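Take the drawing, `C/[N:3]=[C:5](\c1ccncc1)[O:6][c:9]1ccccc1>>C[N:3]([C:5](c1ccncc1)=[O:6])[c:9]1ccccc1`, and look at what sits on the reacting atoms. On the left, N3 carries a methyl group and is double-bonded to C5. C5 carries two further groups: a pyridine ring, joined through the ring carbon opposite the ring nitrogen, and O6. O6 in turn carries a phenyl ring through C9. So the phenyl ring starts out on oxygen. On the right the same phenyl ring sits on N3, which now holds three carbons: the methyl carbon, C9 and C5. C5 has become the carbon of an amide, with O6 as its carbonyl oxygen, and the pyridine ring stays where it was.

Read as bond changes, C9-N3 forms and C9-O6 breaks. O6-C5 rises to a double bond, and C5-N3 drops to a single bond. The step drawn here, read from left to right, is a Chapman rearrangement.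

A chemist planning this step wants a height for it, and any such height belongs to a level of theory. The saddle point and the minima on both sides were optimised at B3LYP-D3(BJ)/def2-SVP; each of the other two levels is a single point on those geometries. What does changing the level do to the barrier for carrying the phenyl ring across? How high is that barrier at each level? And what does each level give for the energy between the two ends of the step?

Unless something else is named, an energy here is an electronic energy at B3LYP-D3(BJ)/def2-SVP in the gas phase, and a barrier is counted from the reactant at its lowest located minimum. Begin with the shifts. For the first of the two single-point levels, in electronic energy in the gas phase, the change from B3LYP-D3(BJ)/def2-SVP to B3LYP/def2-SVP//B3LYP-D3(BJ)/def2-SVP moves the barrier, counted from the reactant at its lowest located minimum, by 0.1 kcal/mol, which counts as about the same. For the second, in electronic energy in the gas phase, the change from B3LYP-D3(BJ)/def2-SVP to ωB97X-D/def2-SVP//B3LYP-D3(BJ)/def2-SVP raises the barrier, counted from the reactant at its lowest located minimum, by 1.1 kcal/mol.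

Now for the barriers themselves, the figures a chemist carries into planning. The barrier in electronic energy above the reactant at its lowest located minimum in the gas phase, always with the saddle point and the minima on both sides as optimised at B3LYP-D3(BJ)/def2-SVP, comes to 40.6 kcal/mol at B3LYP-D3(BJ)/def2-SVP, 40.4 kcal/mol at B3LYP/def2-SVP and 41.6 kcal/mol at ωB97X-D/def2-SVP.

That leaves the two ends of the step, the amide on the right against the starting material on the left. The calculation has a reaction energy of -22.3 kcal/mol in electronic energy between the separate, relaxed molecules of the two sides at B3LYP-D3(BJ)/def2-SVP in the gas phase. Beside it stands a reaction energy of -19.0 kcal/mol in electronic energy between the separate, relaxed molecules of the two sides at B3LYP/def2-SVP//B3LYP-D3(BJ)/def2-SVP in the gas phase. The third figure is a reaction energy of -23.6 kcal/mol in electronic energy between the separate, relaxed molecules of the two sides at ωB97X-D/def2-SVP//B3LYP-D3(BJ)/def2-SVP in the gas phase.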